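I start at the reactant end of the path, with the ring still closed. The reaction as drawn is `CO[C:8]1=[C:9](C2OCCO2)[CH2:3][N:2]=[N:6][CH2:5]1>>CO[C:8]([C:9](C1OCCO1)=[CH2:3])=[CH2:5].[N:2]#[N:6]`. I read the left side atom by atom. The reactant holds a six-membered ring with two nitrogens in it. Walking round that ring I meet C8, C9, C3, N2, N6 and C5, and then C8 again. C8 and C9 share the ring's carbon-carbon double bond. N2 and N6 share a double bond of their own. C3 and C5 are the two methylene carbons, each bonded to one nitrogen. C8 bears the methoxy group. C9 bears a five-membered ring with two oxygens in it. Those two substituents are unchanged on the right side of the arrow, so I set them aside.

Now the right side. There are two species: `[CH2:5]=[C:8](OC)[C:9](=[CH2:3])C1OCCO1` and `N#N`. The nitrogen pair stands there as a molecule of its own. The carbon chain runs C3, C9, C8, C5, with a methylene end at C3 and another at C5. As drawn, from left to right, this step is a retro-Diels-Alder loss of dinitrogen from a 3,6-dihydropyridazine to a diene.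

Next I list the changes. Two bonds break: C3-N2 and C5-N6. C3-C9 rises to a double bond. C8-C5 rises to a double bond. C9-C8 drops to a single bond. N6-N2 is drawn double on the left and triple on the right. That makes six bonds in play, and I keep all six in mind.

Three things stay open for me. Where on the path does the transition state lie? How high is it? Does the path run through one stage or through several? I will follow the path from the reactant end and take these in turn.

I need my terms fixed for the numbers. For every number ahead, energies are given in electronic energy at B3LYP-D3(BJ)/def2-SVP in the gas phase, unless something else is named, and a barrier is counted from the minimum at the reactant end of the path. Also, by bond order is meant the Wiberg bond order in the IAO basis, by charge the IAO charge.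

On the climb I look at the two carbon-nitrogen bonds of the ring: at 26% of the stretch of the path in which the bonds change the electronic energy at B3LYP-D3(BJ)/def2-SVP in the gas phase is 10.0 kcal/mol above the minimum at the reactant end of the path, with C3-N2 at 1.68 Å (bond order 0.72), C5-N6 at 1.90 Å (0.60).

I note those lengths and go on to the top of the climb. Where is it? The transition state comes at 30% of the stretch of the path in which the bonds change. Does that place count as early or late? Judged by how far the bond changes have come, the transition state is early. How high is it? The climb comes out as a 10.2 kcal/mol barrier in electronic energy above the minimum at the reactant end of the path at B3LYP-D3(BJ)/def2-SVP in the gas phase. Beside it stands a 13.5 kcal/mol barrier in electronic energy above the minimum at the reactant end of the path at ωB97M-V/def2-TZVP//B3LYP-D3(BJ)/def2-SVP in the gas phase. And how many stages are there? The path has a single stage.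

Then I go on over the top and read the same two bonds again: at 48% of the stretch of the path in which the bonds change the electronic energy at B3LYP-D3(BJ)/def2-SVP in the gas phase is 4.4 kcal/mol above the minimum at the reactant end of the path, with C3-N2 at 1.94 Å (bond order 0.36), C5-N6 at 2.12 Å (0.28). The point at 48% of that stretch is not the path's end: its energy stands 40.4 kcal/mol above the minimum at the product end of the path. For the step the calculation has a reaction energy in electronic energy between the minima at the two ends of the path at B3LYP-D3(BJ)/def2-SVP in the gas phase that comes to -36.0 kcal/mol.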